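On the left of `N[CH2:5][CH:8]=O.C=[CH:6][NH2:1]>>C=[CH:6][CH2:5]N.O=[CH:8][NH2:1]`, C5 is a methylene carbon that carries an amino group and sits next to C8, the aldehyde carbon, which bears one hydrogen and a doubly bonded oxygen. In the partner molecule, C6 carries one hydrogen, the amino nitrogen N1, and a double bond to an unlabelled terminal methylene carbon.

A class means here the same pattern of bonds that form, break or change their order, between the same elements; its members are steps of two public data sets, computed anew.

The molecule holding C5 and C8 is aminoacetaldehyde, a two-carbon chain with an amino group at one end and an aldehyde group at the other. The molecule holding C6 and N1 is vinylamine, a two-carbon alkene with an amino group on one of its carbons. Neither molecule holds a ring as drawn, and neither carries a formal charge.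

Four bonds change in this step. Two single bonds break: C5-C8, the carbon-carbon bond of the aminoacetaldehyde chain, and N1-C6, the carbon-nitrogen bond of vinylamine. Two new single bonds form: C5-C6 and C8-N1. At the saddle point the reacting atoms C5, C6, N1 and C8 form a ring of four atoms, and around it the bonds that form alternate with the bonds that break. The aldehyde oxygen stays on C8 and the unlabelled amino group stays on C5, and neither of those bonds stands among the four that change. No hydrogen changes its atom.

On the right, C6 bears C5 in place of N1, which makes allylamine. C8 bears N1 in place of C5, which makes formamide.

Electronic energies in the gas phase, barriers from the separated molecules; both levels on geometries from B3LYP-D3(BJ)/def2-SVP. The barrier of this step: 81.9 kcal/mol at M06-2X/def2-TZVP; 83.6 kcal/mol at ωB97M-V/def2-TZVP; the move, +1.7 kcal/mol. The 34 steps of its class computed alike show +1.3 kcal/mol in the median for that change, eight of ten between +0.6 kcal/mol and +1.8 kcal/mol: this step lies inside that span. A next step of this class computed alike: its barrier at M06-2X/def2-TZVP plus the class's median, give or take 0.7 kcal/mol, is what to expect at ωB97M-V/def2-TZVP: it held in eight of ten or more of these steps. On this step itself 81.9 kcal/mol with the median added gives 83.2 kcal/mol, 0.4 kcal/mol from the 83.6 kcal/mol at ωB97M-V/def2-TZVP: within that allowance; with nothing added the two barriers lie 1.7 kcal/mol apart; this step is one of the 34 steps counted.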